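Start with the drawings. The ketone `[O:9]=[C:4](c1ccco1)C(F)F` has C4 double-bonded to O9, with a difluoromethyl group on one side of C4 and a 2-furyl group on the other. Swap that 2-furyl group for a 2-chlorophenyl group and you have `[O:9]=[C:4](c1ccccc1Cl)C(F)F`; nothing else differs. The 2-furyl ring has five ring atoms, one of them oxygen, and the carbon next to that oxygen is the point of attachment. The 2-chlorophenyl ring has six ring atoms, with chlorine on the carbon next to the point of attachment. The varied group stands directly on C4, and C4 takes on a new bond.

The partner in both members is `[BH3-:6][NH3+:1]`, with H6 on B6 and H1 on N1. The full step for the 2-furyl member: `[BH3-:6][NH3+:1].FC(F)[C:4](c1ccco1)=[O:9]>>[BH2:6][NH2:1].FC(F)[C@@H:4](c1ccco1)[OH:9]`. Two bonds form, H1-O9 and H6-C4, and two break, H1-N1 and B6-H6.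

What should the group on C4 do to the barrier? The forecaster reasoned that the 2-furyl ring would push electron density into the carbonyl and stabilise the ketone. The forecaster expected that conjugation to be lost once C4 became tetrahedral in the transition state. The 2-chlorophenyl group was expected to behave the opposite way. Its ortho chlorine should sharpen the electrophilicity of C4 by induction. The forecaster thought the chlorine would also twist the ring out of the carbonyl plane and leave less conjugation to lose. The forecaster concluded that the 2-chlorophenyl member would have the lower barrier, and it guessed a size for the gap.

The level is ωB97M-V/def2-TZVP//B3LYP-D3(BJ)/def2-SVP in the gas phase and the energies are given in electronic energy, unless something else is named; a barrier is counted from the separated molecules. On the order of the two barriers, the blind forecast that the 2-chlorophenyl member would have the lower barrier holds: the barrier in electronic energy above the separated molecules at ωB97M-V/def2-TZVP//B3LYP-D3(BJ)/def2-SVP in the gas phase for the 2-furyl member, 4.3 kcal/mol, is higher than that for the 2-chlorophenyl member, 1.6 kcal/mol. The blind forecast of 2.0 kcal/mol for the gap by which the 2-chlorophenyl member would lie below the other, both barriers taken in electronic energy above the separated molecules at ωB97M-V/def2-TZVP//B3LYP-D3(BJ)/def2-SVP in the gas phase, came out 0.7 kcal/mol too small, which counts as a hit. Stated as the effect of the group on C4, the barrier in electronic energy above the separated molecules at ωB97M-V/def2-TZVP//B3LYP-D3(BJ)/def2-SVP in the gas phase of the 2-furyl member lies 2.7 kcal/mol above that of the 2-chlorophenyl member.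

Now the transition states. Bond orders are Wiberg bond orders in the IAO basis, at B3LYP-D3(BJ)/def2-SVP. The transition state is early in both members.

The varied group stands on C4, and the bond closing on that atom is H6-C4. H6-C4 is further along than H1-N1 at the transition state of the 2-furyl member. The hydrogen in that bond comes from boron, where B6-H6 breaks. At the transition state of the 2-furyl member, B6-H6 is further along than H1-N1, and at the transition state of the 2-furyl member, H1-O9 is less advanced than B6-H6. Now the other member: at the transition state of the 2-chlorophenyl member, B6-H6 is further along than H1-O9, and at the transition state of the 2-chlorophenyl member, H1-N1 is less advanced than B6-H6.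

The other hydrogen, H1, travels from N1 to O9. H1-O9 and H1-N1 are about equally far along at the transition state of the 2-furyl member. Setting both members side by side, the two members are about the same in the mean share of their change in bond order that the four forming and breaking bonds have made, the share of its change in bond order that H1-O9 has made, the share of its change in bond order that H6-C4 has made, the share of its change in bond order that H1-N1 has made, the share of its change in bond order that B6-H6 has made and the synchronicity, all at the transition state.

Where the step ends: the reaction energy in electronic energy between the separate, relaxed molecules of the two sides at ωB97M-V/def2-TZVP//B3LYP-D3(BJ)/def2-SVP in the gas phase for the 2-furyl member, -24.6 kcal/mol, is higher than that for the 2-chlorophenyl member, -30.0 kcal/mol. Last, the barriers at the geometry's own level: the barrier in electronic energy above the separated molecules at B3LYP-D3(BJ)/def2-SVP in the gas phase for the 2-furyl member, -1.7 kcal/mol, is higher than that for the 2-chlorophenyl member, -5.2 kcal/mol.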